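Which bonds change in this step, and what does each molecule look like on both sides?

Start with the groups at the reacting atoms in the drawing `COCOC(=O)[N:2]=[S@:6](C)[CH2:4][CH3:5]>>[CH2:5]=[CH2:4].COCOC(=O)[NH:2][S:6]C`. S6 carries a methyl group, a double link to N2 and the methylene carbon C4. C4 is bonded to C5, a methyl carbon that holds H5 among its three hydrogens. N2 carries, beside S6, a carbonyl carbon, and that carbonyl group ends in an oxygen bearing a methoxymethyl group.

As drawn, from left to right, this step is a syn elimination of a sulfilimine over five centres, the nitrogen taking the beta hydrogen, giving an alkene and a sulfenamide.

Take the left side now: one molecule, the sulfilimine, with its sulfur drawn as a stereocentre. The right side has two molecules. One is ethene, made of C4 and C5 with their hydrogens. The other is the sulfenamide, which holds all the remaining atoms. The new bond on the product side is H5-N2: H5 passes from C5 to N2, and H5-C5 is gone. C4-S6 breaks, and S6 on the right has two single bonds, one to its methyl group and one to N2, with no stereocentre drawn. C5-C4 rises to a double bond. N2 on the right has three single bonds, to H5, S6 and the carbonyl carbon.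

Electronic energies in the gas phase are used throughout; the geometries come from B3LYP-D3(BJ)/def2-SVP and stay the same at both levels; reaction energies are differences between the separate, relaxed molecules of the two sides. This step's reaction energy is -4.6 kcal/mol at B3LYP-D3(BJ)/def2-SVP and -0.6 kcal/mol at ωB97M-V/def2-TZVP: a shift of +4.0 kcal/mol. Among the 95 steps counted for this class, the shift has its median at +4.6 kcal/mol; +3.8 kcal/mol to +5.8 kcal/mol holds eight of ten; this step, one of those counted, lies inside that span. As to a further step of the class, its reaction energy at B3LYP-D3(BJ)/def2-SVP plus 4.6 kcal/mol stands for the one at ωB97M-V/def2-TZVP, with a margin of 1.2 kcal/mol, that span's farthest reach from its median; such a margin covers the move from one level to the other and says nothing of the error left at the second. Worked on this step, -4.6 kcal/mol plus 4.6 kcal/mol makes 0.0 kcal/mol, against -0.6 kcal/mol at ωB97M-V/def2-TZVP; the difference, 0.6 kcal/mol, is inside the margin; taken over unchanged, the value at B3LYP-D3(BJ)/def2-SVP would lie 4.0 kcal/mol from the one at ωB97M-V/def2-TZVP.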